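What sits on the reacting atoms of this molecule? You can read it off the drawing: `N#CCC[C@:6]1([Cl:1])[N:3]=[N:7]1>>N#CCC[C:6][Cl:1].[N:3]#[N:7]`. As drawn, from left to right, this step is a loss of dinitrogen from a diazirine to a carbene. C6 bears a chlorine, Cl1, and a chain of two methylene groups that ends in a cyano group, and you find N3 and N7 on that same carbon. What does the ring look like? C6, N3 and N7 make a three-membered ring, with a double bond between the two nitrogens. Which bonds change? C6-N3 breaks and C6-N7 breaks, in the same step. N3-N7, double in the reactant, is triple in the dinitrogen `N#N`. And the other product? You get `N#CCC[C:6][Cl:1]`, where C6 has two neighbours, Cl1 and the chain, and no nitrogen.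

The barriers told here are electronic energies, all at B3LYP-D3(BJ)/def2-SVP; as its zero a barrier has the reactant at its lowest located minimum; no structure was relaxed in a solvent model: each such model acts on the gas-phase geometries as they are. In a conductor-like polarizable continuum model of acetonitrile this step's barrier is 33.8 kcal/mol; in the SMD (solvation model based on density) continuum model of acetonitrile it is 34.6 kcal/mol; that makes a shift of +0.8 kcal/mol. Among the steps counted for the class, 105 in all, a median shift of +0.6 kcal/mol is found, and a span of +0.1 kcal/mol to +1.0 kcal/mol for eight of ten; this step belongs to those counted and lies within that span. Turning to a further step of this class, add 0.6 kcal/mol to the value in the conductor-like model of acetonitrile, and the result estimates that step's barrier in the SMD model of acetonitrile; the margin that goes with the estimate is 0.5 kcal/mol, the farthest that the span runs from its median; such a margin leaves each model's own error aside; with 0.5 kcal/mol of margin on 0.6 kcal/mol, eight cases of ten share the sign of the shift, while its size runs from +0.1 kcal/mol to +1.0 kcal/mol. Worked through for this step, 33.8 kcal/mol plus 0.6 kcal/mol equals 34.4 kcal/mol; computed in the SMD model of acetonitrile, the barrier is 34.6 kcal/mol, a distance of 0.2 kcal/mol, inside the margin; without the 0.6 kcal/mol of the rule the gap is 0.8 kcal/mol.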